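How high is the barrier of this step, and how much does that number depend on the level of theory?

Begin with the bonds that have to be made in `c1ccc([C:7]#[N+:9][S-:8])cc1.C1CC([CH:4]=[CH2:1])C1>>c1ccc([C:7]2=[N:9][S:8][CH2:1][C@@H:4]2C2CCC2)cc1`: C7-C4 and S8-C1 form. No bond breaks outright; C4-C1 drops to a single bond, and C7-N9, drawn triple on the left, is drawn double on the right. Now look at what carries those atoms. In `[S-:8][N+:9]#[C:7]c1ccccc1` a phenyl ring hangs on C7, and the chain runs from C7 through N9 to S8. In `[CH2:1]=[CH:4]C1CCC1` C4 bears the cyclobutane ring and C1 is the methylene end. The new bonds tie the ends of that chain to the two alkene carbons, so a ring closes. The product `c1ccc(C2=NSC[C@@H]2C2CCC2)cc1` has a five-membered ring, with the phenyl ring on one carbon and the cyclobutane ring on its neighbour. As drawn, from left to right, this step is a 1,3-dipolar cycloaddition of a nitrile sulfide to an alkene.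

The saddle point and the minima on both sides were optimised at B3LYP-D3(BJ)/def2-SVP, and each other level is a single point on those geometries. Two questions are open. What does each of the other levels do to the barrier? And how high is the barrier at each level? Here the level is B3LYP-D3(BJ)/def2-SVP in the gas phase, energies are told in electronic energy and a barrier is measured from the separated molecules, save where something else is named.

Take the shifts in turn. For the first single point, set against B3LYP-D3(BJ)/def2-SVP, B3LYP/6-31G(d)//B3LYP-D3(BJ)/def2-SVP raises the barrier, counted from the separated molecules, by 11.7 kcal/mol; both barriers are in electronic energy in the gas phase. For the second single point, set against B3LYP-D3(BJ)/def2-SVP, ωB97M-V/def2-TZVP//B3LYP-D3(BJ)/def2-SVP raises the barrier, counted from the separated molecules, by 4.5 kcal/mol; both barriers are in electronic energy in the gas phase.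

Now the barriers, with the geometry's own level at the head. The calculation assigns the step a 4.7 kcal/mol barrier at B3LYP-D3(BJ)/def2-SVP in the gas phase, in electronic energy, above the separated molecules. The first single point assigns it a 16.4 kcal/mol barrier at B3LYP/6-31G(d)//B3LYP-D3(BJ)/def2-SVP in the gas phase, in electronic energy, above the separated molecules. The second single point assigns it a 9.2 kcal/mol barrier at ωB97M-V/def2-TZVP//B3LYP-D3(BJ)/def2-SVP in the gas phase, in electronic energy, above the separated molecules.

Now the reaction energies, in the same order. The geometry's own level gives a -43.9 kcal/mol reaction energy at B3LYP-D3(BJ)/def2-SVP in the gas phase, in electronic energy, between the separate, relaxed molecules of the two sides. The first single point gives a -33.6 kcal/mol reaction energy at B3LYP/6-31G(d)//B3LYP-D3(BJ)/def2-SVP in the gas phase, in electronic energy, between the separate, relaxed molecules of the two sides. The second single point gives a -51.5 kcal/mol reaction energy at ωB97M-V/def2-TZVP//B3LYP-D3(BJ)/def2-SVP in the gas phase, in electronic energy, between the separate, relaxed molecules of the two sides.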